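`C/[C:8](=[N:1]\c1ccc(F)cc1)[O:4][c:6]1ccccc1`

Reading the drawing at the reacting atoms: C8 carries a methyl group, a double bond to N1 and a single bond to O4; N1 bears a para-fluorophenyl ring; O4 bears a phenyl ring through its ring carbon C6. The step as drawn: `C/[C:8](=[N:1]\c1ccc(F)cc1)[O:4][c:6]1ccccc1>>C[C:8]([N:1](c1ccc(F)cc1)[c:6]1ccccc1)=[O:4]`. As drawn, from left to right, this step is a Chapman rearrangement.

Left-hand molecule: a neutral aryl imidate, with no formal charge on any atom. N1 has two neighbours there, C8 and the ring carbon of the fluorinated ring, and the fluorine stands para to N1. O4 also has two neighbours, C8 and C6. The ring on C6 has no substituent besides O4, and both ring neighbours of C6 carry hydrogen.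

Right-hand molecule: a neutral acetamide, an isomer of the left-hand one, with the same atoms in other connections. Its N1 has three neighbours: C8, the para-fluorophenyl ring and the phenyl ring. Its O4 is now a carbonyl oxygen, with C8 as its single neighbour. C8 keeps the methyl group as its third substituent.

Note for later: on the product side the C6-N1 bond is new, and the C6-O4 bond is gone. C6 passes from O4 to N1 in the same step. O4-C8 rises to a double bond, and C8-N1 drops to a single bond.

All energies are electronic energies in the gas phase; each reaction energy is taken between the reactant and the product, each at its lowest located minimum; both levels are run on one set of geometries, from B3LYP-D3(BJ)/def2-SVP. The reaction energy of this step is -13.8 kcal/mol at M06-2X/def2-TZVP, -15.0 kcal/mol at ωB97M-V/def2-TZVP: the reaction energy shifts by -1.2 kcal/mol. In this class, with 151 steps counted, the shift has a median of -1.2 kcal/mol, eight of ten from -1.7 kcal/mol to -0.7 kcal/mol; among those counted, this step lies inside that span. Given a further step of the class, the class's rule gives that step's reaction energy at ωB97M-V/def2-TZVP as the one at M06-2X/def2-TZVP less 1.2 kcal/mol, allowing 0.5 kcal/mol, as far as that span reaches from the median; it is the shift's spread that the margin measures: how near either level comes to the true value is another matter. Worked on this step, -13.8 kcal/mol less 1.2 kcal/mol makes -15.0 kcal/mol: the value at ωB97M-V/def2-TZVP, to the tenth.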